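`CN[C:8](=[O:3])[N:1](OC)[CH3:2]`

I start with what is drawn. N1 carries two groups besides C8: the methyl carbon C2 and a methoxy group. C8 is a carbonyl carbon, double-bonded to O3, and its third neighbour is a methylamino group. Here is the reaction: `CN[C:8](=[O:3])[N:1](OC)[CH3:2]>>CN/[C:8]([O:3][CH3:2])=[N:1]\OC`. I read it off step by step. C2 leaves N1 and ends up on O3. C2-O3 forms. C2-N1 breaks. N1-C8 rises to a double bond. C8-O3 drops to a single bond. The methoxy group stays on N1, and the methylamino group stays on C8. Four atoms carry the change, C2, N1, C8 and O3, and at the transition state they form a ring of four atoms.

Now the expectations from the structures alone. The forecaster reasoned that the migrating methyl would have no lone pairs to help. The forecaster pictured C2 passing through a pentacoordinate-like arrangement, bonded partly to N1 and partly to O3. The forecaster concluded that such a shift should be difficult. The forecaster reasoned that breaking and forming would be tightly coupled, so it expected a single stage. The forecaster argued that the product should lie above the reactant, so the transition state should sit toward the product side and be late. The forecaster thought that C2-N1 would have to stretch before O3 could reach C2, so it expected the breaking of C2-N1 to lead along the path.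

I commit to walking the path now, from the reactant end. Unless something else is named, an energy here is an electronic energy at B3LYP-D3(BJ)/def2-SVP in the gas phase, and a barrier is counted from the minimum at the reactant end of the path. By bond order is meant the Wiberg bond order in the IAO basis. I keep my eye on C2, set between N1 and O3: 3% into the stretch of the path in which the bonds change, the electronic energy at B3LYP-D3(BJ)/def2-SVP in the gas phase stands at 27.9 kcal/mol above the minimum at the reactant end of the path; C2-O3 is 2.41 Å long (bond order 0.03), C2-N1 is 1.66 Å long (0.90).

Where does the transition state lie? The transition state comes at 58% of the stretch of the path in which the bonds change. The blind forecast that the transition state would be late does not hold: judged by how far the bond changes have come, the transition state is central.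

How high is that point? The calculation gives a barrier in electronic energy above the minimum at the reactant end of the path at B3LYP-D3(BJ)/def2-SVP in the gas phase that comes to 75.2 kcal/mol. Beside it stands a barrier in electronic energy above the minimum at the reactant end of the path at ωB97M-V/def2-TZVP//B3LYP-D3(BJ)/def2-SVP in the gas phase that comes to 76.9 kcal/mol. The blind forecast of 60.0 kcal/mol for the barrier in electronic energy above the minimum at the reactant end of the path at B3LYP-D3(BJ)/def2-SVP in the gas phase came out 15.2 kcal/mol too low.

How many stages does the path have? The blind forecast that the path would run in one stage holds: the path has a single stage.

And the sequence of the two bonds on the methyl group? The forecast that C2-N1 would change before C2-O3 along the path finds some support: the bond orders lean for it and put C2-N1 ahead, though not by enough on every measure for a firm call.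

Next I return to C2, with O3 and N1 beside it: 75% into the stretch of the path in which the bonds change, the electronic energy at B3LYP-D3(BJ)/def2-SVP in the gas phase stands at 67.1 kcal/mol above the minimum at the reactant end of the path; C2-O3 is 1.88 Å long (bond order 0.68), C2-N1 is 2.26 Å long (0.17). The point at 75% of that stretch is not the path's end: its energy stands 46.2 kcal/mol above the minimum at the product end of the path. The calculation finds a reaction energy in electronic energy between the minima at the two ends of the path at B3LYP-D3(BJ)/def2-SVP in the gas phase that comes to 20.9 kcal/mol.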